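`C[N:6](C)[C@:3]1(CC2CCC2)[N:2]=[N:8]1`

On the left, C3 carries two groups outside its ring: a dimethylamino group, attached through N6, and a cyclobutylmethyl group, attached through its methylene carbon. The ring in that molecule has three atoms. Its members are C3, N2 and N8, and the double bond of the ring lies between the two nitrogens. The step as drawn is `C[N:6](C)[C@:3]1(CC2CCC2)[N:2]=[N:8]1>>C[N:6](C)[C:3]CC1CCC1.[N:2]#[N:8]`. As drawn, from left to right, this step is a loss of dinitrogen from a diazirine to a carbene. The left side is the single molecule `C[N:6](C)[C@:3]1(CC2CCC2)[N:2]=[N:8]1`. The right side holds two molecules. One is `C[N:6](C)[C:3]CC1CCC1`, with C3 as its carbene carbon. The other is `[N:2]#[N:8]`, dinitrogen, made of N2 and N8 alone. Two bonds are gone on the right: C3-N2 and C3-N8, the two ring bonds that tie C3 to the nitrogens. The ring is absent on the right. N2-N8 links the same two atoms on both sides, drawn as a double bond in the ring and as a triple bond in the free molecule. C3 has four bonds as drawn on the left and two on the right, and it bears no hydrogen on either side. N2 and N8 carry no substituents on the left. Every atom on both sides is drawn neutral. Throughout this class one molecule becomes two; geometries, harmonic frequencies and energies are all computed at B3LYP-D3(BJ)/def2-SVP in the gas phase; both reaction energies are differences between the separate, relaxed molecules of the two sides, product side less reactant side. This step has an electronic reaction energy of -14.2 kcal/mol; with zero-point energy it stands at -17.5 kcal/mol: a correction of -3.3 kcal/mol. Splitting one molecule into two turns some vibrations into free motion; each vibration holds zero-point energy even at absolute zero, and the product side carries less of that energy. Across all classes, over 8,144 computed steps in which one molecule becomes two (none larger than 24 non-hydrogen atoms), around a median of -3.8 kcal/mol, four in five of the corrections lie from -5.0 kcal/mol to -2.4 kcal/mol; for any such step of a class not counted here: take 3.8 kcal/mol off its electronic reaction energy; margin 1.4 kcal/mol. In this one class 107 steps are counted: median correction -4.1 kcal/mol, four fifths of them between -4.4 kcal/mol and -3.2 kcal/mol; this step lies inside that range. The reaction energy with zero-point energy of a further step of this class is estimated by its electronic reaction energy less 4.1 kcal/mol, the margin being 0.9 kcal/mol, that range's farthest reach from its median; the two margins come from how far the corrections scatter; the error of the level itself is in neither. Here the rule by the count of molecules yields -18.0 kcal/mol and the calculation -17.5 kcal/mol: a gap of 0.5 kcal/mol, inside that rule's margin of 1.4 kcal/mol. By the class's median, -14.2 kcal/mol less 4.1 kcal/mol, the estimate for this step is -18.3 kcal/mol: a gap of 0.8 kcal/mol to the computed -17.5 kcal/mol, inside the class's margin of 0.9 kcal/mol; the nearer estimate is the coarser one. For steps of this kind the more reliable ωB97M-V/def2-TZVP puts the electronic reaction energy about 6 kcal/mol lower than B3LYP-D3(BJ)/def2-SVP does, which would make it about -20 kcal/mol for this step.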